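`c1cncc([C:8]([CH:4]=[C:5]=[O:1])=[O:2])c1.C1C[C:9](=[O:6])C1>>c1cncc([C:8]2=[CH:4][C:5](=[O:1])[O:6][C:9]3(CCC3)[O:2]2)c1`

`FC(F)(F)[C:8]([CH:4]=[C:5]=[O:1])=[O:2].C1C[C:9](=[O:6])C1>>FC(F)(F)[C:8]1=[CH:4][C:5](=[O:1])[O:6][C:9]2(CCC2)[O:2]1`

Taken from left to right as drawn, the one reaction is a [4+2] cycloaddition of an alpha-oxoketene with a carbonyl compound to a 1,3-dioxin-4-one and so is the other.

The 3-pyridyl member and the trifluoromethyl member share one partner, cyclobutanone, and the same atoms take part in both. The left-hand side of each holds two separate molecules, an alpha-oxoketene and cyclobutanone. In the alpha-oxoketene a chain runs O1, C5, C4, C8, O2, with C5 doubly bonded to both O1 and C4, and C8 doubly bonded to O2. Cyclobutanone brings its carbonyl group, with C9 doubly bonded to O6.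

The right-hand side of each holds one molecule, which contains a new six-membered ring with two oxygens in it. Going round that ring, the atoms are C8, C4, C5, O6, C9 and O2. Two bonds form, O2-C9 and C5-O6, and no bond breaks. C4-C5, O2-C8 and C9-O6 each drop to a single bond, and C8-C4 rises to a double bond. C9 now belongs to the new ring and to the cyclobutane ring at once.

The one change from member to member is the group on C8: a 3-pyridyl group in the 3-pyridyl member, a trifluoromethyl group in the trifluoromethyl member. C8 is itself an atom whose bonds change, and the group sits directly on it on both sides. On the left-hand side C8 is a carbonyl carbon; on the right-hand side it is the ring carbon joined to O2 and doubly bonded to C4.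

For both members the reaction energy is taken between the separate, relaxed molecules of the two sides, right-hand side less left-hand side; the reaction energies compared are electronic ones, from the single level B3LYP-D3(BJ)/def2-SVP; lower means more negative or less positive, and a lower member is named only where the two differ by more than 1.0 kcal/mol; reactants and products keep their gas-phase structures, and the solvent model is applied to these in a single-point calculation.

In the gas phase the 3-pyridyl member shows a reaction energy of -30.3 kcal/mol, the trifluoromethyl member one of -29.9 kcal/mol: a difference of 0.4 kcal/mol, too close to call.

For the reaction energy in a conductor-like polarizable continuum model of acetonitrile the calculation returns -28.4 kcal/mol for the 3-pyridyl member and -27.0 kcal/mol for the trifluoromethyl member: a difference of 1.4 kcal/mol, and the 3-pyridyl member lies lower.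

On paper, the trifluoromethyl member's reaction forwards and the 3-pyridyl member's backwards add up to an exchange, whose energy is the trifluoromethyl member's reaction energy less the 3-pyridyl member's.

The 3-pyridyl member's reaction energy shifts by +1.9 kcal/mol between the gas phase and the conductor-like model of acetonitrile; the trifluoromethyl member's shifts by +2.9 kcal/mol; the difference was +0.4 kcal/mol and becomes +1.4 kcal/mol: a change of 1.0 kcal/mol.

From 468 reactions of this class 824 pairs were formed and counted: the median sizes are 1.7 kcal/mol for the shift of a reaction energy and 0.5 kcal/mol for the change of a difference; in eight pairs out of ten the change stays at 1.1 kcal/mol or less; of 551 pairs with a lower member in the gas phase, that member is still the lower in the conductor-like model of acetonitrile in 502, the other one in 1, and the call is too close in 48; this pair was itself counted.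

For one more pair from the class, the difference in the gas phase is kept as the estimate in the conductor-like model of acetonitrile, with 1.1 kcal/mol either way covering eight cases out of ten; the lower member stays the lower in 502 of 551 pairs that can be ranked; the 0.5 kcal/mol of a difference compares with 1.7 kcal/mol for a reaction energy on its own: at least double; agreement between the two settings is counted; the accuracy of the continuum model is a separate matter.

Held against that rule, this pair's difference changes by 1.0 kcal/mol, within the rule's 1.1 kcal/mol; no ranking can be given in the gas phase; in the conductor-like model of acetonitrile the 3-pyridyl member is the lower.

How often such an estimate holds was counted on some computed cases of the class; for further cases it may hold less often.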